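Let us begin with the ring of atoms in which the bonds change, and for that we write the step on the board: `Br[C:5]#[N+:8][O-:1].Cc1cccc([C:3](C)=[O:2])c1>>Cc1cccc([C@@:3]2(C)[O:1][N:8]=[C:5](Br)[O:2]2)c1`. At the saddle point the reacting atoms form a ring of five atoms: C5, N8, O1, C3 and O2.

The step drawn here, read from left to right, is a 1,3-dipolar cycloaddition of a nitrile oxide to a carbonyl group.

We read the labels off the drawing. C5 carries the bromine, and C3 carries a methyl group and a methyl-substituted benzene ring. C5-O2 is a new bond, and O1-C3 is a new bond. O2-C3 drops to a single bond. C5-N8 is drawn triple on the left and double on the right.

We optimise the saddle point and the minima on both sides at B3LYP-D3(BJ)/def2-SVP, the geometry's own level. Every other level we discuss is a single point on those structures. So the questions on the board are these. How high is the barrier of this saddle point? How far does that number differ from level to level? What does the reaction energy come to at each of them?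

Let us fix the convention: unless something else is named, barriers are counted from the separated molecules and given in electronic energy, in the gas phase, at B3LYP-D3(BJ)/def2-SVP.

We take the shifts ahead of the barriers themselves. The opening single point changes the basis set alone. For this pair, from B3LYP-D3(BJ)/def2-SVP to B3LYP-D3(BJ)/6-31G(d)//B3LYP-D3(BJ)/def2-SVP the barrier, counted from the separated molecules, falls by 2.8 kcal/mol; both barriers are in electronic energy in the gas phase. The second single point again changes the basis set alone, to another one. In the calculation, from B3LYP-D3(BJ)/def2-SVP to B3LYP-D3(BJ)/def2-TZVP//B3LYP-D3(BJ)/def2-SVP the barrier, counted from the separated molecules, rises by 1.7 kcal/mol; both barriers are in electronic energy in the gas phase. The third changes the functional and the basis set at once. For that pair, from B3LYP-D3(BJ)/def2-SVP to ωB97M-V/def2-TZVP//B3LYP-D3(BJ)/def2-SVP the barrier, counted from the separated molecules, rises by 2.6 kcal/mol; both barriers are in electronic energy in the gas phase.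

Now the barriers, in the same order, with the geometry's own level at the head. Our reference is a 10.2 kcal/mol barrier at B3LYP-D3(BJ)/def2-SVP in the gas phase, in electronic energy, above the separated molecules. Next on the board comes a 7.4 kcal/mol barrier at B3LYP-D3(BJ)/6-31G(d)//B3LYP-D3(BJ)/def2-SVP in the gas phase, in electronic energy, above the separated molecules. The second single point brings an 11.9 kcal/mol barrier at B3LYP-D3(BJ)/def2-TZVP//B3LYP-D3(BJ)/def2-SVP in the gas phase, in electronic energy, above the separated molecules. The third carries a 12.8 kcal/mol barrier at ωB97M-V/def2-TZVP//B3LYP-D3(BJ)/def2-SVP in the gas phase, in electronic energy, above the separated molecules.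

That leaves the balance between the two sides of the step, taken in the same order. We begin with a -32.7 kcal/mol reaction energy at B3LYP-D3(BJ)/def2-SVP in the gas phase, in electronic energy, between the separate, relaxed molecules of the two sides. Beneath it we write a -38.0 kcal/mol reaction energy at B3LYP-D3(BJ)/6-31G(d)//B3LYP-D3(BJ)/def2-SVP in the gas phase, in electronic energy, between the separate, relaxed molecules of the two sides. The next line holds a -30.2 kcal/mol reaction energy at B3LYP-D3(BJ)/def2-TZVP//B3LYP-D3(BJ)/def2-SVP in the gas phase, in electronic energy, between the separate, relaxed molecules of the two sides. The board closes with a -42.3 kcal/mol reaction energy at ωB97M-V/def2-TZVP//B3LYP-D3(BJ)/def2-SVP in the gas phase, in electronic energy, between the separate, relaxed molecules of the two sides.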